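Three methyl groups and an ethyl ester group sit on the reacting carbons of `C[C:8]#[N+:1][CH2-:9].CCOC(=O)[CH:3]=[C:4](C)C>>CCOC(=O)[C@@H:3]1[CH2:9][N:1]=[C:8](C)[C:4]1(C)C`. The step drawn here, read from left to right, is a 1,3-dipolar cycloaddition of a nitrile ylide to an alkene. In the nitrile ylide `[CH2-:9][N+:1]#[C:8]C`, C8 carries one methyl group and is triple-bonded to N1, which bears the formal positive charge. N1 is also bonded to C9, a methylene end with the formal negative charge. In the alkene `CCOC(=O)[CH:3]=[C:4](C)C`, C3 carries the ester group and one hydrogen, while C4 carries two methyl groups and no hydrogen. The product `CCOC(=O)[C@@H:3]1[CH2:9][N:1]=[C:8](C)[C:4]1(C)C` is a five-membered ring with one nitrogen in it and no formal charges. Two bonds are new on this side: C8-C4 forms, and C9-C3 forms. C4-C3 drops to a single bond, and C8 and N1 are joined by a double bond in the ring. The drawing breaks no bond outright. In the product, C9 is a methylene group between N1 and C3, and C4 stands between C3 and C8 with its two methyl groups. C3 is drawn as a stereocentre, with the ester group and one hydrogen on it.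

Only the level of the energy changes: the geometries are those of B3LYP-D3(BJ)/def2-SVP; the comparison is of electronic energies in the gas phase; reaction energies are differences between the separate, relaxed molecules of the two sides. At B3LYP-D3(BJ)/def2-SVP this step's reaction energy is -67.6 kcal/mol; at B3LYP-D3(BJ)/def2-TZVP it is -62.3 kcal/mol, a shift of +5.3 kcal/mol. Among the 262 steps counted for this class, the same change of level shifts the reaction energy by +4.9 kcal/mol in the median, by +4.1 kcal/mol to +5.8 kcal/mol in eight of ten; this step is among those counted and lies inside that span. On a further step of the class, add 4.9 kcal/mol to its reaction energy at B3LYP-D3(BJ)/def2-SVP to estimate the one at B3LYP-D3(BJ)/def2-TZVP, give or take 0.9 kcal/mol, as far as that span reaches from the median; it is the shift's spread that the margin measures: how near either level comes to the true value is another matter. Applied to this step, the rule turns -67.6 kcal/mol into -62.7 kcal/mol (plus 4.9 kcal/mol), against -62.3 kcal/mol at B3LYP-D3(BJ)/def2-TZVP, a gap of 0.4 kcal/mol, inside the margin. On the same geometries the more reliable ωB97M-V/def2-TZVP gives this step a reaction energy of -75.8 kcal/mol.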